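Can you take me along the path of `Brc1ccc(C[C:7]#[CH:3])cc1.C[B:2](Cl)[Cl:4]>>C[B:2](Cl)/[CH:3]=[C:7](/Cc1ccc(Br)cc1)[Cl:4]`?

Begin with the bonds that have to be made and broken: C3-B2 forms, C7-Cl4 forms, and B2-Cl4 breaks. Now read the two sides atom by atom. On the left, C3 is the terminal carbon of the triple bond and carries its hydrogen. C7 is the inner carbon of that triple bond, joined to the methylene group that leads to the bromophenyl ring. B2 carries a methyl group and two chlorines, and Cl4 is the chlorine that changes partner. The other chlorine has no label and stays on boron.

On the right, C3 still has its hydrogen and is now bonded to B2. C7 still has the methylene group and is now bonded to Cl4. B2 has three neighbours on both sides, having traded Cl4 for C3. Each of C3 and C7 gains one new neighbour, and the bond between them is triple on the left and double on the right. The bromine stays on the ring on both sides. The atoms to watch are therefore B2, Cl4, C3 and C7.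

The step drawn here, read from left to right, is a haloboration of an alkyne, boron and the halogen adding to one side over four centres.

Now follow those four atoms along the path. Unless something else is named, an energy here is an electronic energy at B3LYP-D3(BJ)/def2-SVP in the gas phase, and a barrier is counted from the complex of the two partners. The bond orders are of Wiberg's kind, in the IAO basis. Look at C3, B2, C7 and Cl4 at one point on the way: 25% into the stretch of the path in which the bonds change, the electronic energy at B3LYP-D3(BJ)/def2-SVP in the gas phase stands at 14.3 kcal/mol above the complex of the two partners; C3-B2 is 1.77 Å long (bond order 0.56), C7-Cl4 is 2.67 Å long (0.05), B2-Cl4 is 1.90 Å long (0.89).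

Where does the transition state lie? The transition state comes at 33% of the stretch of the path in which the bonds change.

How high does the path go? The calculation finds a barrier in electronic energy above the complex of the two partners at B3LYP-D3(BJ)/def2-SVP in the gas phase that comes to 16.1 kcal/mol. Right beside it stands a barrier in electronic energy above the complex of the two partners at ωB97M-V/def2-TZVP//B3LYP-D3(BJ)/def2-SVP in the gas phase that comes to 18.4 kcal/mol.

How does C3-B2 stand against the other two bonds at the transition state? At the transition state, C3-B2 is further along than B2-Cl4, and at the transition state, C7-Cl4 is less advanced than C3-B2.

Next look at Cl4 and its two bonds, to B2 and to C7: 50% into the stretch of the path in which the bonds change, the electronic energy at B3LYP-D3(BJ)/def2-SVP in the gas phase stands at 7.6 kcal/mol above the complex of the two partners; C3-B2 is 1.59 Å long (bond order 0.89), C7-Cl4 is 2.07 Å long (0.71), B2-Cl4 is 2.18 Å long (0.48).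

At 50% of that stretch the path is not yet at its end: the energy there lies 22.3 kcal/mol above the minimum at the product end of the path. The calculation assigns the step a reaction energy in electronic energy between the minima at the two ends of the path at B3LYP-D3(BJ)/def2-SVP in the gas phase that comes to -14.7 kcal/mol.

Do the bonds change together or one after the other? Along the path C3-B2 changes before C7-Cl4, and along the path C3-B2 changes before B2-Cl4. Along the path C7-Cl4 and B2-Cl4 change together. The path runs in one stage.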